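On seeing the structures, the forecaster thought at once of the ring that bears the chlorine, and it judged that ring not strongly activated. The reaction as drawn is `N1(C2CC2)C[C@@H](CNCc2cc[c:6]([Cl:7])c3cccnc23)CC1=O.C[S-:1]>>N1(C2CC2)C[C@@H](CNCc2c3ncccc3[c:6](cc2)[S:1]C)CC1=O.[Cl-:7]`. As drawn, the step is an attack of an anion on a halogen-bearing aromatic carbon. The chlorine stands on a pair of fused six-membered rings that hold one ring nitrogen. A side chain with a secondary amine joins those rings to a five-membered lactam ring, whose nitrogen bears a cyclopropyl group. Across the arrow, C6-S1 forms and C6-Cl7 breaks.

The forecaster reasoned that attack at C6 would spread negative charge as far as the ring nitrogen. It judged that nitrogen a moderate acceptor. The forecaster thought the side chain on the ring would offer no help. With so little activation, one would expect no deep addition intermediate. The forecaster pictured a single displacement with one transition state, and it pictured the bond to sulfur partly made and the bond to chlorine partly broken.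

The forecaster assumed that contacts with acidic hydrogens of the substrate would stabilise the anion in the reactants. Those contacts should be lost at the delocalised transition state, and that loss should raise the barrier. In the gas phase a localised thiolate would have to give up a lot, and the forecaster reasoned that this too would add to the barrier. The forecaster argued that chloride departure would have to assist because the ring could hold little charge. The carbon-chlorine bond should then be stretched but not completely broken at the saddle point. The bond to sulfur should be somewhat longer there than in the product.

Both geometries and energies were computed with a neural network potential, OrbMol v2. Gas-phase electronic energy is meant, measured from the complex of the two partners.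

The climb comes out as a barrier of 7.2 kcal/mol; the blind forecast of 22.0 kcal/mol for the barrier lies 14.8 kcal/mol over the calculated value. For the step as a whole, the computation shows a -28.2 kcal/mol reaction energy, from start to end of the path, where the products lie together as one complex. A single conformer and arrangement of the partners was followed, and a lower one is not ruled out.

Now the two changing bonds. Wiberg bond orders and charges were computed with GFN2-xTB. The saddle point carries a C6-S1 bond order of 0.35 at the saddle point and a C6-Cl7 bond order of 0.91.

On the sulfur side, the product has C6-S1 at 1.78 Å at the product end. The saddle point has C6-S1 at 2.42 Å at the saddle; the forecast of 2.15 Å for C6-S1 is 0.27 Å shorter than the calculated value. Chlorine comes next: the reactant has a C6-Cl7 distance of 1.73 Å at the reactant end of the path. The computed saddle point has C6-Cl7 of length 1.79 Å in the transition structure; the forecast of 2.10 Å for C6-Cl7 is 0.31 Å longer than the calculated value. The potential aims to copy ωB97M-V/def2-TZVPD. To match DFT on like steps, the energy of the saddle point was lowered by three tenths of a kcal/mol.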